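We start at the whiteboard with the bonds that have to be made and broken in `C[C@H:5]1[O:1][CH:7]=[C:3]1c1cccnc1>>C/[CH:5]=[C:3](/c1cccnc1)[CH:7]=[O:1]`. O1-C5 breaks, O1-C7 rises to a double bond, C3-C5 rises to a double bond, and C7-C3 drops to a single bond. On the left we have a four-membered ring of O1, C5, C3 and C7, with a methyl group on C5 and a pyridine ring on C3. On the right that ring is gone, and C7 is the carbon of an aldehyde group. The step drawn here, read from left to right, is a four-electron ring opening of a 2H-oxete.

The saddle point and the minima on both sides were optimised at B3LYP-D3(BJ)/def2-SVP, and every other level we write up here is a single point on those geometries. How high is the barrier at the geometry's own level? What does each of the other levels give for this same saddle point, and by how much does each number differ from the first one?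

What follows is electronic energy at B3LYP-D3(BJ)/def2-SVP in the gas phase wherever nothing else is named, with each barrier counted from the minimum at the reactant end of the path. At the head of the board we write down a barrier of 27.9 kcal/mol in electronic energy above the minimum at the reactant end of the path at B3LYP-D3(BJ)/def2-SVP in the gas phase. The next line on the board carries a barrier of 28.0 kcal/mol in electronic energy above the minimum at the reactant end of the path at B3LYP/6-31G(d)//B3LYP-D3(BJ)/def2-SVP in the gas phase. Beneath it we put a barrier of 27.2 kcal/mol in electronic energy above the minimum at the reactant end of the path at B3LYP-D3(BJ)/6-31G(d)//B3LYP-D3(BJ)/def2-SVP in the gas phase. Then comes a barrier of 33.2 kcal/mol in electronic energy above the minimum at the reactant end of the path at ωB97X-D/def2-SVP//B3LYP-D3(BJ)/def2-SVP in the gas phase. The calculation also yields a barrier of 34.2 kcal/mol in electronic energy above the minimum at the reactant end of the path at M06-2X/def2-TZVP//B3LYP-D3(BJ)/def2-SVP in the gas phase. We close the column with a barrier of 31.5 kcal/mol in electronic energy above the minimum at the reactant end of the path at ωB97M-V/def2-TZVP//B3LYP-D3(BJ)/def2-SVP in the gas phase.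

Now the two ends of the path, the ring on the left and the open chain on the right. The step has a -21.1 kcal/mol reaction energy in electronic energy between the minima at the two ends of the path at B3LYP-D3(BJ)/def2-SVP in the gas phase. The next entry is a -20.4 kcal/mol reaction energy in electronic energy between the minima at the two ends of the path at B3LYP/6-31G(d)//B3LYP-D3(BJ)/def2-SVP in the gas phase. Beneath it stands a -21.2 kcal/mol reaction energy in electronic energy between the minima at the two ends of the path at B3LYP-D3(BJ)/6-31G(d)//B3LYP-D3(BJ)/def2-SVP in the gas phase. Then we write a -18.2 kcal/mol reaction energy in electronic energy between the minima at the two ends of the path at ωB97X-D/def2-SVP//B3LYP-D3(BJ)/def2-SVP in the gas phase. The column continues with a -17.9 kcal/mol reaction energy in electronic energy between the minima at the two ends of the path at M06-2X/def2-TZVP//B3LYP-D3(BJ)/def2-SVP in the gas phase. It ends with a -18.6 kcal/mol reaction energy in electronic energy between the minima at the two ends of the path at ωB97M-V/def2-TZVP//B3LYP-D3(BJ)/def2-SVP in the gas phase.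

Now we go back to the barriers and set each single point against the geometry's own level, in the same order. Taking the lines in turn, going from B3LYP-D3(BJ)/def2-SVP to B3LYP/6-31G(d)//B3LYP-D3(BJ)/def2-SVP, in electronic energy in the gas phase, moves the barrier, counted from the minimum at the reactant end of the path, by 0.1 kcal/mol, which counts as about the same. On the next line, going from B3LYP-D3(BJ)/def2-SVP to B3LYP-D3(BJ)/6-31G(d)//B3LYP-D3(BJ)/def2-SVP, in electronic energy in the gas phase, moves the barrier, counted from the minimum at the reactant end of the path, by 0.7 kcal/mol, which counts as about the same. Then, going from B3LYP-D3(BJ)/def2-SVP to ωB97X-D/def2-SVP//B3LYP-D3(BJ)/def2-SVP, in electronic energy in the gas phase, raises the barrier, counted from the minimum at the reactant end of the path, by 5.3 kcal/mol. On the line after that, going from B3LYP-D3(BJ)/def2-SVP to M06-2X/def2-TZVP//B3LYP-D3(BJ)/def2-SVP, in electronic energy in the gas phase, raises the barrier, counted from the minimum at the reactant end of the path, by 6.2 kcal/mol. And at the foot of the board, going from B3LYP-D3(BJ)/def2-SVP to ωB97M-V/def2-TZVP//B3LYP-D3(BJ)/def2-SVP, in electronic energy in the gas phase, raises the barrier, counted from the minimum at the reactant end of the path, by 3.6 kcal/mol.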